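Notes to self on the ethyl shift in `C=[C:7]([CH2:8]C)[N:1]=[C:3]=O`. On seeing the structures, the forecaster thought of a shift of a saturated alkyl group over three atoms. The migrating carbon is C8, the methylene carbon of the ethyl group. As drawn, C8-C7 breaks and C8-C3 forms, with N1 sitting between the two ends. Nothing happens at any hydrogen. The product is `C=[C:7]=[N:1][C:3](=O)[CH2:8]C`, where C8 is attached to the carbonyl carbon C3. The reacting atoms C7, N1, C3 and C8 make up a ring of four atoms at the transition state.

The forecaster reasoned that such a transfer should be costly in itself. It reasoned that sliding across with retention at C8 would be poorly matched in orbital symmetry, and that going through with inversion at a primary carbon would force an awkward geometry. The forecaster pictured C8 as only partly attached to both partners in a tight ring. The methyl group on C8 was expected to give the migrating carbon some slight help, but the forecaster thought that this would open no easy channel. From this the forecaster concluded that the barrier should be the kind that goes with forbidden-type alkyl shifts. Both partial bonds were expected to be stretched, with the breaking bond guessed slightly longer than the forming one. The forecaster judged that a geometry of that kind should count as central.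

Now the computed picture, geometry to start with. The bond that has to go starts out ordinary: the optimised reactant has C8-C7 measuring 1.51 Å at the reactant end of the path. At the saddle point I note C8-C7 measuring 1.97 Å at the transition state. For this breaking bond, the forecast of 2.15 Å for C8-C7 is 0.18 Å longer than the calculated value. On the other side of the ring the structure shows C8-C3 measuring 1.82 Å. The forecast of 2.05 Å for C8-C3 is 0.23 Å longer than the calculated value. For reference, this bond ends up as C8-C3 measuring 1.52 Å at the product end of the path. The saddle point is a proper one, with a single imaginary frequency of 958i cm-1, and C8-C3 makes up 55% of the stretching of the two forming and breaking bonds in the imaginary mode.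

Next question: how far have the bonds come? A convention to keep in mind: by bond order is meant the Wiberg bond order in the IAO basis, by charge the IAO charge, at B3LYP-D3(BJ)/def2-SVP. The two bonds at C8 come out as C8-C3 with a bond order of 0.55 at the transition state and C8-C7 with a bond order of 0.40. The two bonds at nitrogen are C7-N1 with a bond order of 1.35 and N1-C3 with a bond order of 1.31. In terms of progress, on average the two forming and breaking bonds stand at 59% of their change in bond order. Along the way, along the path C8-C7 and C8-C3 change together, and the calculation assigns a synchronicity of 0.95 at the transition state. About where the saddle point sits on the path: the blind forecast that the transition state would be central holds: the saddle point is central.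

Charges on the migrating carbon, for my own bookkeeping: C8 carries a charge of -0.24 e on C8 at the reactant end of the path and a charge of -0.37 e on C8 at the transition state.

Finally the energies. Convention for these notes: energies are given in electronic energy at ωB97M-V/def2-TZVP//B3LYP-D3(BJ)/def2-SVP in the gas phase, unless something else is named, and a barrier is counted from the minimum at the reactant end of the path. From reactant to product the calculation gives a 20.6 kcal/mol reaction energy in electronic energy between the minima at the two ends of the path at ωB97M-V/def2-TZVP//B3LYP-D3(BJ)/def2-SVP in the gas phase. The climb to the four-atom ring is a barrier in electronic energy above the minimum at the reactant end of the path at ωB97M-V/def2-TZVP//B3LYP-D3(BJ)/def2-SVP in the gas phase that comes to 91.6 kcal/mol. Set against that number, the blind forecast of 55.0 kcal/mol for the barrier in electronic energy above the minimum at the reactant end of the path at ωB97M-V/def2-TZVP//B3LYP-D3(BJ)/def2-SVP in the gas phase lies 36.6 kcal/mol under the calculated value.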